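`C=C[C:9](C(=O)OC)=[N+:3]=[N-:6].C[C:7]#[C:4]C(F)(F)F`

I have to make C9-C4 and N6-C7, and I read them off `C=C[C:9](C(=O)OC)=[N+:3]=[N-:6].C[C:7]#[C:4]C(F)(F)F>>C=C[C@@:9]1(C(=O)OC)[N:3]=[N:6][C:7](C)=[C:4]1C(F)(F)F`. The plain forms of the two partners are `C=C[C:9](=[N+:3]=[N-:6])C(=O)OC` and `C[C:7]#[C:4]C(F)(F)F`. No bond has to break outright. C9-N3 drops to a single bond. C4-C7 is a triple bond on the left and a double bond on the right. I check the left partner. C9 carries the vinyl group and the ester group, and it is double-bonded to N3. N3 has the formal plus charge, N6 the formal minus charge. So the chain C9, N3, N6 is the diazo unit, and its two ends are C9 and N6. Now the right partner. C7 carries the methyl group. C4 carries the trifluoromethyl group. I join the ends: C9 goes to C4, N6 goes to C7. I count the ring in the drawn product: C9, N3, N6, C7, C4, five atoms. C9 ends with four single bonds: to the vinyl group, the ester group, N3 and C4. The step drawn here, read from left to right, is a 1,3-dipolar cycloaddition of a diazo compound to an alkyne.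

What I need now is the path, so I fix my terms. By bond order is meant the Wiberg bond order in the IAO basis. The setting, unless another is named: electronic energy, B3LYP-D3(BJ)/def2-SVP, the gas phase, with a barrier measured from the complex of the two partners.

I take C9-C4 and N6-C7 as my two gauges. 23% into the stretch of the path in which the bonds change, the electronic energy at B3LYP-D3(BJ)/def2-SVP in the gas phase stands at 18.8 kcal/mol above the complex of the two partners; C9-C4 is 2.42 Å long (bond order 0.15), N6-C7 is 2.33 Å long (0.17).

Where on the way to C9-C4 and N6-C7 does the transition state lie? The transition state lies at 37% of the stretch of the path in which the bonds change. For the saddle point of C9-C4 and N6-C7 the calculation finds a barrier of 20.8 kcal/mol in electronic energy above the complex of the two partners at B3LYP-D3(BJ)/def2-SVP in the gas phase. Its second figure for C9-C4 and N6-C7 at that saddle point is a barrier of 23.3 kcal/mol in electronic energy above the complex of the two partners at ωB97M-V/def2-TZVP//B3LYP-D3(BJ)/def2-SVP in the gas phase.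

At that saddle point, which of N6-C7 and C9-C4 has come further? At the transition state, N6-C7 and C9-C4 are about equally far along. And how far have C9-C4 and N6-C7 come there? The two forming bonds have made 28% of their change in bond order at the transition state, on average: by that measure (under 40% early, over 60% late) it is early; where it lies on the way, in per cent of the stretch, is another measure. Do C9-C4 and N6-C7 change one after the other, or side by side? Along the path N6-C7 and C9-C4 change together.

Beyond the saddle point I read C9-C4 and N6-C7 again. 51% into the stretch of the path in which the bonds change, the electronic energy at B3LYP-D3(BJ)/def2-SVP in the gas phase stands at 18.1 kcal/mol above the complex of the two partners; C9-C4 is 2.13 Å long (bond order 0.45), N6-C7 is 2.01 Å long (0.50). The path goes on beyond the point at 51% of that stretch: the energy there is still 52.4 kcal/mol above the minimum at the product end of the path. The calculation gives a reaction energy of -34.3 kcal/mol in electronic energy between the minima at the two ends of the path at B3LYP-D3(BJ)/def2-SVP in the gas phase.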